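I start with what is drawn. The reactant is `C[C:3]1=[CH:2]C[C:8](=O)[C@H:6]1O`, a ring of five carbons. C3 carries a methyl group and is double-bonded to C2. C2 is joined to a methylene carbon, and that methylene carbon is joined to the carbonyl carbon C8. C8 is joined to C6, which bears the hydroxyl group and closes the ring back to C3.

Now the product, `C/[C:3]([CH:2]1C[C:8]1=O)=[CH:6]\O`. I see a ring of three carbons: C2, the methylene carbon, C8. The carbonyl oxygen is still on C8. The hydroxyl group is still on C6, but C6 is now an alkene carbon outside the ring.

I commit to the bond list. C8-C2 forms. C6-C8 breaks. C6-C3 rises to a double bond. C3-C2 drops to a single bond. In effect the acyl carbon C8 moves from C6 to C2, across the three-carbon unit C6, C3, C2. The five-membered ring contracts and an enol arm appears.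

At the saddle point the reacting atoms C8, C2, C3 and C6 form a ring of four atoms.

Next question: how high is the climb over this saddle point, and where does the product end lie? I need a convention: the level is B3LYP-D3(BJ)/def2-SVP in the gas phase and the energies are given in electronic energy, unless something else is named; a barrier is counted from the minimum at the reactant end of the path.

The calculation gives a 78.4 kcal/mol barrier in electronic energy above the minimum at the reactant end of the path at B3LYP-D3(BJ)/def2-SVP in the gas phase. For the product end it gives a 37.0 kcal/mol reaction energy in electronic energy between the minima at the two ends of the path at B3LYP-D3(BJ)/def2-SVP in the gas phase.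

How much of that number belongs to the level? The saddle point and the minima on both sides stay as optimised; every other level is a single point on those structures.

I begin with the dispersion term switched off. The calculation then gives a 77.9 kcal/mol barrier in electronic energy above the minimum at the reactant end of the path at B3LYP/def2-SVP//B3LYP-D3(BJ)/def2-SVP in the gas phase. As for the term itself, at B3LYP-D3(BJ)/def2-SVP, in electronic energy, the D3(BJ) dispersion term moves the barrier, counted from the minimum at the reactant end of the path, by 0.5 kcal/mol, which counts as about the same. The reaction energy comes out as a 36.0 kcal/mol reaction energy in electronic energy between the minima at the two ends of the path at B3LYP/def2-SVP//B3LYP-D3(BJ)/def2-SVP in the gas phase.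

Next level by name. The calculation gives an 81.6 kcal/mol barrier in electronic energy above the minimum at the reactant end of the path at M06-2X/def2-TZVP//B3LYP-D3(BJ)/def2-SVP in the gas phase. Here, set against B3LYP-D3(BJ)/def2-SVP, M06-2X/def2-TZVP//B3LYP-D3(BJ)/def2-SVP raises the barrier, counted from the minimum at the reactant end of the path, by 3.1 kcal/mol, both in electronic energy in the gas phase. The product end gives a 36.3 kcal/mol reaction energy in electronic energy between the minima at the two ends of the path at M06-2X/def2-TZVP//B3LYP-D3(BJ)/def2-SVP in the gas phase.

One level remains. The calculation gives an 82.5 kcal/mol barrier in electronic energy above the minimum at the reactant end of the path at ωB97M-V/def2-TZVP//B3LYP-D3(BJ)/def2-SVP in the gas phase. With it comes a 38.9 kcal/mol reaction energy in electronic energy between the minima at the two ends of the path at ωB97M-V/def2-TZVP//B3LYP-D3(BJ)/def2-SVP in the gas phase. And the shift of the barrier: set against B3LYP-D3(BJ)/def2-SVP, ωB97M-V/def2-TZVP//B3LYP-D3(BJ)/def2-SVP raises the barrier, counted from the minimum at the reactant end of the path, by 4.1 kcal/mol, both in electronic energy in the gas phase.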